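`CCOC(=O)C(C)(C)[c:2]1[n:1][s:9][c:7](=O)[o:5]1>>CCOC(=O)C(C)(C)[C:2]#[N+:1][S-:9].O=[C:7]=[O:5]`

`CCC(=O)C(C)(C)[c:2]1[n:1][s:9][c:7](=O)[o:5]1>>CCC(=O)C(C)(C)[C:2]#[N+:1][S-:9].O=[C:7]=[O:5]`

Read from left to right, both reactions drawn here are of one class: each is a loss of carbon dioxide from a 1,3,4-oxathiazol-2-one to a nitrile sulfide.

The ring and its bond changes stay the same in both reactions. Each reactant holds a five-membered ring of two carbons, one nitrogen, one sulfur and one oxygen. In the ethoxycarbonyl member and the propanoyl member alike, C2 is bonded to N1 and O5, N1 is bonded to S9, and C7, which carries the carbonyl oxygen of the ring, closes the ring between S9 and O5. Two bonds break in each reaction: C2-O5 and S9-C7. C2-N1 is drawn as a triple bond in the product, and C7-O5 as a double bond. Outside the ring, C2 is bonded to a quaternary carbon with two methyl groups, and this carbon bears the one group that is changed: ethoxycarbonyl in the ethoxycarbonyl member, propanoyl in the propanoyl member. That group stands on the carbon next to C2, on no reacting atom. Its carbonyl carbon is bonded to an ethoxy oxygen in the first case and to the methylene of an ethyl group in the second. Each reaction gives carbon dioxide, from C7, O5 and the carbonyl oxygen, and a nitrile sulfide that ends in the chain of C2, N1 and S9, with a formal positive charge on N1 and a formal negative charge on S9.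

Two barriers that lie 1.0 kcal/mol or less apart count as too close to call; no structure is optimised anew for either level: the geometries are those of B3LYP-D3(BJ)/def2-SVP; the two barriers have one kind of zero: the reactant at its lowest located minimum; all barriers here are electronic energies in the gas phase. At B3LYP/def2-SVP the calculation gives 33.6 kcal/mol for the ethoxycarbonyl member and 32.2 kcal/mol for the propanoyl member; the gap is 1.4 kcal/mol, and the lower barrier is the propanoyl member's. The ethoxycarbonyl member's barrier stands at 32.6 kcal/mol and the propanoyl member's at 31.9 kcal/mol at B3LYP-D3(BJ)/def2-SVP: 0.7 kcal/mol apart, and so too close to call. The change from B3LYP/def2-SVP to B3LYP-D3(BJ)/def2-SVP moves the ethoxycarbonyl member's barrier by -1.0 kcal/mol and the propanoyl member's by -0.3 kcal/mol; the propanoyl member's barrier less the ethoxycarbonyl member's makes a gap of -1.4 kcal/mol before the change and of -0.7 kcal/mol after, a move of 0.7 kcal/mol. Across 189 counted pairs of 157 reactions in this class, the same change of level moves a barrier by 0.2 kcal/mol in the median and a pair's gap by 0.1 kcal/mol, sizes without sign; eight of ten gaps move by 0.3 kcal/mol or less; among the 73 pairs with a called gap at B3LYP/def2-SVP the order is the same at B3LYP-D3(BJ)/def2-SVP for 62, the other way round for none and too close to call for 11; this pair is among those counted. With a further pair of the class in view, what the gap is at B3LYP/def2-SVP serves as the estimate at B3LYP-D3(BJ)/def2-SVP, and 0.3 kcal/mol is what eight of ten keep within; against a gap's 0.1 kcal/mol, a barrier's own median move is 0.2 kcal/mol: twice as much or more; these numbers are on the change of level alone, not on how true either level is. Here the gap moves by 0.7 kcal/mol and so lies beyond the 0.3 kcal/mol that eight of ten keep; the pair's order, called at B3LYP/def2-SVP, comes too close to call at B3LYP-D3(BJ)/def2-SVP.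

How often such an estimate holds was counted on some computed cases of the class; for further cases it may hold less often.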